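Our forecaster sees the structures, the bonds that change, the level, the medium and the question put to it. It sees no energy, no distance and no orbital from any calculation. Let us put the same drawing on the board: `C[N+:6](=[CH2:3])[CH2-:8].C[C:1]#[C:5]c1ccc([N+](=O)[O-])cc1>>C[N:6]1[CH2:3][C:1](C)=[C:5](c2ccc([N+](=O)[O-])cc2)[CH2:8]1`.

As drawn, from left to right, this step is a 1,3-dipolar cycloaddition of an azomethine ylide to an alkyne.

Partner A is `[CH2:3]=[N+:6]([CH2-:8])C`, which bears C3, N6 and C8, and partner B is `C[C:1]#[C:5]c1ccc([N+](=O)[O-])cc1`, which bears C1 and C5.

Let us walk round the drawing. N6 carries a methyl group and stands between two methylene ends, C3 and C8. In the other molecule C1 carries a methyl group and C5 carries the nitrophenyl ring. Two new bonds have to form, C3-C1 and C8-C5. They close a ring of five atoms: N6, C3, C1, C5 and C8. In the product C1-C5 is drawn as a double bond, and N6 has a single bond to each of C3 and C8.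

Now we follow the forecaster's thinking. The forecaster pictured partner A as a high-lying and strongly nucleophilic dipole with no stabilizing substituent on either end. It reasoned that the nitrophenyl group on C5 would polarize and activate the alkyne. Such a pair should need little bond formation before the attraction between the two takes hold. The forecaster concluded that the barrier should be low and that the transition state should lie early on the path. It also reasoned that charge pushed onto C5 would spread into the ring and the nitro group. C1 should then be the carbon that best takes up the attack. The forecaster expected C3-C1 to be the shorter forming bond and C8-C5 the longer one. Both distances should still be long beside the final single bonds.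

Now we turn to the calculation, and we begin with the energies. Unless something else is named, barriers are counted from the separated molecules and given in electronic energy, in the gas phase, at PBE0-D3(BJ)/def2-TZVP//B3LYP-D3(BJ)/def2-SVP.

For the whole step we have a reaction energy of -87.3 kcal/mol at PBE0-D3(BJ)/def2-TZVP//B3LYP-D3(BJ)/def2-SVP in the gas phase, in electronic energy, between the separate, relaxed molecules of the two sides.

How high is the saddle point? Taken from the complex, the calculation has a 1.3 kcal/mol barrier at PBE0-D3(BJ)/def2-TZVP//B3LYP-D3(BJ)/def2-SVP in the gas phase, in electronic energy, above the complex of the two partners.

Taken from the separated molecules, the same saddle point comes with a -3.2 kcal/mol barrier at PBE0-D3(BJ)/def2-TZVP//B3LYP-D3(BJ)/def2-SVP in the gas phase, in electronic energy, above the separated molecules.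

The blind forecast of 9.0 kcal/mol for the barrier in electronic energy above the separated molecules at PBE0-D3(BJ)/def2-TZVP//B3LYP-D3(BJ)/def2-SVP in the gas phase came out 12.2 kcal/mol too high.

Counted from the separated molecules this barrier is negative: the two first bind to a complex 4.5 kcal/mol below them, and the saddle point still lies below where they started.

What does reaching the saddle point cost each partner? The electronic distortion energy of partner A at B3LYP-D3(BJ)/def2-SVP in the gas phase, 3.1 kcal/mol, is smaller than that of partner B, 5.5 kcal/mol.

On the other side of the ledger we write an electronic interaction energy of -13.4 kcal/mol between the two distorted partners at the transition state at B3LYP-D3(BJ)/def2-SVP in the gas phase.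

Let us put the frontier orbitals on the board as well. Partner A brings the HOMO of partner A at -4.2 eV at B3LYP-D3(BJ)/def2-SVP and the LUMO of partner A at 0.0 eV at B3LYP-D3(BJ)/def2-SVP. Partner B brings the HOMO of partner B at -6.9 eV at B3LYP-D3(BJ)/def2-SVP and the LUMO of partner B at -2.6 eV at B3LYP-D3(BJ)/def2-SVP. Across the pair, the gap from the HOMO of partner B to the LUMO of partner A at B3LYP-D3(BJ)/def2-SVP, 6.9 eV, is larger than the gap from the HOMO of partner A to the LUMO of partner B at B3LYP-D3(BJ)/def2-SVP, 1.6 eV.

Next we look at the geometry of the saddle point. The optimised structure has C3-C1 measuring 2.43 Å at the transition state.

The forecast of 2.28 Å for C3-C1 came out 0.15 Å too short, which counts as a hit.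

The other new contact comes out with C8-C5 measuring 2.71 Å.

The forecast of 2.45 Å for C8-C5 came out 0.26 Å too short.

For comparison we write down the finished ring, with C3-C1 measuring 1.51 Å at the product end of the path and C8-C5 measuring 1.51 Å.

How far have the bonds come at the saddle point? The bond orders are of Wiberg's kind, in the IAO basis, at B3LYP-D3(BJ)/def2-SVP.

For the new contacts we read a bond order of 0.21 for C3-C1 at the transition state and a bond order of 0.11 for C8-C5. Among the bonds already present in the two partners we read a bond order of 1.32 for C3-N6, a bond order of 2.52 for C1-C5 and a bond order of 1.41 for N6-C8.

On the course of the path, along the path the bonds change in one stage, and along the path C8-C5 lags behind C3-C1.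

In terms of progress, C3-C1 stands at 19% of its change in bond order at the transition state, and C8-C5 stands at 10% of its change in bond order.

The two forming bonds have made 15% of their change in bond order on average.

The blind forecast that the transition state would be early holds: this is an early transition state.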